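`COC[C:3](=[CH2:7])[CH2:6][O:9][C:2](C)=[S:8]`

A: Take the ring of six reacting atoms: S8, C2, O9, C6, C3 and C7. The step as drawn is `COC[C:3](=[CH2:7])[CH2:6][O:9][C:2](C)=[S:8]>>COC[C:3]([CH2:7][S:8][C:2](C)=[O:9])=[CH2:6]`.

B: Which bonds have to change around that ring?

A: S8-C7 forms and O9-C6 breaks. In the drawing, C2-O9 rises to a double bond and S8-C2 drops to a single bond. On the allyl side, C6-C3 rises to a double bond and C3-C7 drops to a single bond.

B: Name the step.

A: The step drawn here, read from left to right, is a [3,3] rearrangement of an O-allylic thiono compound to the S-allylic thiolo compound, drawn as one step.

B: What sits on the ring atoms?

A: C2 carries a methyl group, and C3 carries a methoxymethyl group. C6 and C7 are the two methylene ends.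

B: Then the open questions are plain. How long are the two reacting bonds at the saddle point, how far has each come, and where does that point lie between the two ends?

A: The optimised structure has S8-C7 at 2.59 Å and O9-C6 at 1.90 Å at the transition state, and its vibrations include a single imaginary frequency of 424i cm-1.

B: What are the reference lengths at the two ends?

A: The path starts with O9-C6 at 1.43 Å at the reactant end of the path and ends with S8-C7 at 1.84 Å at the product end of the path.

B: Now put the progress in terms of bond order.

A: Here charges are IAO charges and bond orders are Wiberg bond orders in the IAO basis, at B3LYP-D3(BJ)/def2-SVP. S8-C7 stands at 30% of its change in bond order at the transition state, and O9-C6 stands at 53% of its change in bond order. O9-C6 is further along than S8-C7 at the transition state.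

B: C2 stands between O9 and S8. What do its two bonds look like at the saddle point?

A: The calculation shows a bond order of 1.43 for C2-O9 at the transition state and a bond order of 1.42 for S8-C2.

B: Where does that place the saddle point, and what is the shape of the path?

A: The saddle point is central, and the path has a single stage.

B: Which of the two reacting bonds does the motion across the saddle point stretch?

A: O9-C6 makes up 77% of the stretching of the two forming and breaking bonds in the imaginary mode.

B: What happens to the charge on the oxygen as it leaves C6?

A: The calculation places a charge of -0.29 e on O9 at the reactant end of the path and a charge of -0.39 e on O9 at the transition state. On the sulfur it has a charge of -0.17 e on S8 at the reactant end of the path and a charge of -0.17 e on S8 at the transition state.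

B: How high is the climb?

A: Throughout, unless something else is named, barriers are counted from the minimum at the reactant end of the path and given in electronic energy with zero-point energy, in the gas phase, at ωB97M-V/def2-TZVP//B3LYP-D3(BJ)/def2-SVP. The calculation comes to a barrier of 32.5 kcal/mol in electronic energy with zero-point energy above the minimum at the reactant end of the path at ωB97M-V/def2-TZVP//B3LYP-D3(BJ)/def2-SVP in the gas phase.

B: And where does the step end?

A: It ends with a reaction energy of -13.2 kcal/mol in electronic energy with zero-point energy between the minima at the two ends of the path at ωB97M-V/def2-TZVP//B3LYP-D3(BJ)/def2-SVP in the gas phase.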